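Start with what sits on the reacting atoms. In the first partner, `[CH2-:3]/[N+:9](C)=[CH:6]/C#N`, the end carbon C3 is a bare methylene with a formal negative charge. It is bonded to N9, which carries a methyl group and a formal positive charge. N9 is double-bonded to C6, and C6 holds one hydrogen and a cyano group. The second partner, `C[C:2]#[C:4]OC`, is an alkyne with a methoxy group on C4 and a methyl group on C2.

As drawn, from left to right, this step is a 1,3-dipolar cycloaddition of an azomethine ylide to an alkyne.

The product `CO[C:4]1=[C:2](C)[C@H:6](C#N)[N:9](C)[CH2:3]1` contains a five-membered ring. C6-C2 and C3-C4 are the two new bonds, C2-C4 is drawn there as a double bond, and N9-C6 has dropped to a single bond.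

The forecaster reasoned that the cyano group pulls electron density toward C6. C3 should then be the more nucleophilic end of the ylide and C6 should be the more electrophilic one. The forecaster thought that the methoxy oxygen would make C2 electron-rich and C4 electron-poor. Pairing C3 with C4 and C6 with C2 should match nucleophilic to electrophilic ends and should keep the barrier low. The forecaster judged the ylide a reactive dipole of high energy that would need only a small push. The forecaster expected a strongly negative reaction energy. It reasoned that an alkyne pi bond and a charge-separated ylide would give way to two carbon-carbon sigma bonds in a five-membered ring. The lost conjugation of the cyano group with the ylide should trim this a little.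

Unless something else is named, an energy here is an electronic energy at ωB97M-V/def2-TZVP on geometries from B3LYP-D3(BJ)/def2-SVP in the gas phase, and a barrier is counted from the complex of the two partners.

The calculation finds a barrier in electronic energy above the complex of the two partners at ωB97M-V/def2-TZVP//B3LYP-D3(BJ)/def2-SVP in the gas phase that comes to 8.6 kcal/mol. The blind forecast of 9.0 kcal/mol for the barrier in electronic energy above the complex of the two partners at ωB97M-V/def2-TZVP//B3LYP-D3(BJ)/def2-SVP in the gas phase was 0.4 kcal/mol too high, which counts as a hit.

For the closed ring, the path ends with a reaction energy in electronic energy between the minima at the two ends of the path at ωB97M-V/def2-TZVP//B3LYP-D3(BJ)/def2-SVP in the gas phase that comes to -79.4 kcal/mol. The blind forecast of -58.0 kcal/mol for the reaction energy in electronic energy between the minima at the two ends of the path at ωB97M-V/def2-TZVP//B3LYP-D3(BJ)/def2-SVP in the gas phase was 21.4 kcal/mol too high.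

Back at the saddle point, the kind of energy can be changed step by step. With zero-point energy included, the step shows a barrier in electronic energy with zero-point energy above the complex of the two partners at ωB97M-V/def2-TZVP//B3LYP-D3(BJ)/def2-SVP in the gas phase that comes to 9.1 kcal/mol. In enthalpy the same saddle point has a barrier in enthalpy above the complex of the two partners at ωB97M-V/def2-TZVP//B3LYP-D3(BJ)/def2-SVP in the gas phase that comes to 7.9 kcal/mol.

The harmonic route gives a barrier in free energy (harmonic, 1 atm) above the complex of the two partners at ωB97M-V/def2-TZVP//B3LYP-D3(BJ)/def2-SVP in the gas phase that comes to 13.0 kcal/mol.

The free energy of activation is the difference in free energy between the saddle point and the minimum it is counted from, and it is the figure that enters a rate equation.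

The treatment after Grimme gives a barrier in free energy (low modes after Grimme, 1 atm) above the complex of the two partners at ωB97M-V/def2-TZVP//B3LYP-D3(BJ)/def2-SVP in the gas phase that comes to 11.0 kcal/mol. On the other standard state, the harmonic route gives a barrier in free energy (harmonic, 1 M) above the complex of the two partners at ωB97M-V/def2-TZVP//B3LYP-D3(BJ)/def2-SVP in the gas phase that comes to 13.0 kcal/mol. The Grimme route on that standard state gives a barrier in free energy (low modes after Grimme, 1 M) above the complex of the two partners at ωB97M-V/def2-TZVP//B3LYP-D3(BJ)/def2-SVP in the gas phase that comes to 11.0 kcal/mol.

Now the geometries stay put and only the method for the energy changes. With the saddle point and the minima on both sides kept as optimised at B3LYP-D3(BJ)/def2-SVP, the barrier in electronic energy above the complex of the two partners in the gas phase comes to 7.4 kcal/mol at B3LYP-D3(BJ)/def2-SVP, 9.2 kcal/mol at M06-2X/def2-TZVP, 6.2 kcal/mol at PBE0-D3(BJ)/def2-SVP, 9.1 kcal/mol at ωB97X-D/def2-SVP and 8.6 kcal/mol at ωB97M-V/def2-TZVP.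

Set against the geometry's own level, going from B3LYP-D3(BJ)/def2-SVP to M06-2X/def2-TZVP//B3LYP-D3(BJ)/def2-SVP, in electronic energy in the gas phase, raises the barrier, counted from the complex of the two partners, by 1.8 kcal/mol. Next, going from B3LYP-D3(BJ)/def2-SVP to ωB97X-D/def2-SVP//B3LYP-D3(BJ)/def2-SVP, in electronic energy in the gas phase, raises the barrier, counted from the complex of the two partners, by 1.7 kcal/mol. In the third comparison, going from B3LYP-D3(BJ)/def2-SVP to PBE0-D3(BJ)/def2-SVP//B3LYP-D3(BJ)/def2-SVP, in electronic energy in the gas phase, lowers the barrier, counted from the complex of the two partners, by 1.2 kcal/mol.

Solvent comes last. Going from the gas phase to a conductor-like polarizable continuum model of acetonitrile at B3LYP-D3(BJ)/def2-SVP, in electronic energy, raises the barrier, counted from the complex of the two partners, by 1.6 kcal/mol. With the other model of that solvent, going from the gas phase to the SMD (solvation model based on density) continuum model of acetonitrile at B3LYP-D3(BJ)/def2-SVP, in electronic energy, raises the barrier, counted from the complex of the two partners, by 1.5 kcal/mol. For the second solvent, going from the gas phase to a conductor-like polarizable continuum model of toluene at B3LYP-D3(BJ)/def2-SVP, in electronic energy, moves the barrier, counted from the complex of the two partners, by 0.8 kcal/mol, which counts as about the same. With its other model, going from the gas phase to the SMD (solvation model based on density) continuum model of toluene at B3LYP-D3(BJ)/def2-SVP, in electronic energy, moves the barrier, counted from the complex of the two partners, by 0.6 kcal/mol, which counts as about the same.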